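Start with the drawing and read off what you can. Here is the step: `CCC[C:4]#[N+:6][S-:3].CO[C:5](C)=[CH2:9]>>CCC[C:4]1=[N:6][S:3][C@@:5](C)(OC)[CH2:9]1`. In the left partner, `CCC[C:4]#[N+:6][S-:3]`, C4 carries a propyl chain and is joined by a triple bond to N6. N6 bears a formal positive charge and holds S3, which bears a formal negative charge. You can see that C4 and S3 are the two ends of this partner that take part in new bonds. The other partner, `[CH2:9]=[C:5](C)OC`, has a double bond between C5 and C9. C5 carries a methyl group and a methoxy group, and C9 is a bare methylene end.

Now compare the two sides of the arrow. Two bonds form: C4-C9 joins the methylene end to the carbon with the propyl chain, and S3-C5 joins the sulfur to the carbon with the methoxy group. C9-C5 drops to a single bond. C4-N6 is drawn triple on the left and double on the right. The product, `CCC[C:4]1=[N:6][S:3][C@@:5](C)(OC)[CH2:9]1`, holds a five-membered ring and carries no formal charge. In it, S3 is bonded to N6 and C5, and C9 links C5 to C4.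

As drawn, from left to right, this step is a 1,3-dipolar cycloaddition of a nitrile sulfide to an alkene.

For the numbers ahead, note that barriers are counted from the complex of the two partners; unless something else is named they are given in electronic energy, in the gas phase, at B3LYP-D3(BJ)/def2-SVP. Note also that by bond order is meant the Wiberg bond order in the IAO basis.

Now walk the path from the reactant end. Where does the transition state lie? The transition state comes at 25% of the stretch of the path in which the bonds change. Judged by how far the bond changes have come, the transition state is early. At that spot, look at the pair C4 and C9 and at the pair S3 and C5. 25% into the stretch of the path in which the bonds change, the electronic energy at B3LYP-D3(BJ)/def2-SVP in the gas phase stands at 12.3 kcal/mol above the complex of the two partners; C4-C9 is 2.16 Å long (bond order 0.33), S3-C5 is 3.06 Å long (0.16).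

How high is that climb? The calculation gives a barrier of 12.3 kcal/mol in electronic energy above the complex of the two partners at B3LYP-D3(BJ)/def2-SVP in the gas phase. Beside it stands a barrier of 17.1 kcal/mol in electronic energy above the complex of the two partners at ωB97M-V/def2-TZVP//B3LYP-D3(BJ)/def2-SVP in the gas phase.

Do C4-C9 and S3-C5 change together or one after the other? Along the path C4-C9 changes before S3-C5. C4-C9 reaches half of its change at 33% of the stretch of the path in which the bonds change, and S3-C5 reaches half of its change at 52% of that stretch. Along the path the bonds change in one stage.

Next, keep your eye on S3 and C5. 76% into the stretch of the path in which the bonds change, the electronic energy at B3LYP-D3(BJ)/def2-SVP in the gas phase stands at 16.8 kcal/mol below the complex of the two partners; C4-C9 is 1.54 Å long (bond order 0.96), S3-C5 is 2.43 Å long (0.64). The point at 76% of that stretch is not the path's end: its energy stands 17.0 kcal/mol above the minimum at the product end of the path. The calculation finds a reaction energy of -33.8 kcal/mol in electronic energy between the minima at the two ends of the path at B3LYP-D3(BJ)/def2-SVP in the gas phase. With the geometries unchanged, a better level, ωB97M-V/def2-TZVP, gives this step a reaction energy of -41.1 kcal/mol.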